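Let us start at the reactant end, where the two partners are still two separate molecules. On the left of the board we have `[CH:7]#[N+:4][NH-:5]`, a chain of three heavy atoms: C7 at one end, N4 in the middle with the formal positive charge, N5 at the other end with the formal negative charge. On the right we have `C[Si](C)(C)O[CH:9]=[CH2:6]`, an alkene whose C9 carries the silyloxy group while C6 is a plain methylene end. The product is `C[Si](C)(C)O[C@H:9]1[CH:7]=[N:4][NH:5][CH2:6]1`, a ring of five atoms.

We read the bond changes straight off the drawings. C7-C9 forms, and N5-C6 forms, so the chain closes onto both alkene carbons. C9-C6 drops to a single bond. C7-N4, drawn triple in the reactant, is drawn double in the product. At the transition state the reacting atoms C7, N4, N5, C6 and C9 form a ring of five atoms.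

What do we want to know as we walk along? How many stages does the path have? Where on it does the transition state lie? How high is the top? And where do the two new bonds stand at each place where we stop?

Two conventions go up in the corner of the board. For the bonds, bond orders are Wiberg bond orders in the IAO basis and charges are IAO charges. For the energies, energies are given in electronic energy at B3LYP-D3(BJ)/def2-SVP in the gas phase, unless something else is named, and a barrier is counted from the complex of the two partners.

On the number of stages, the path has a single stage.

Now we walk up the slope and stop partway, with our eyes on the two gaps between the partners, the one at the carbon end of the chain and the one at the nitrogen end. In the calculation, at 24% of the stretch of the path in which the bonds change the electronic energy at B3LYP-D3(BJ)/def2-SVP in the gas phase is 11.5 kcal/mol above the complex of the two partners, with C7-C9 at 2.38 Å (bond order 0.17), N5-C6 at 2.48 Å (0.15).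

Next we look for the top itself. Along this coordinate, the transition state lies at 35% of the stretch of the path in which the bonds change, and judged by how far the bond changes have come, the transition state is early. How high is it? The computed path passes over a 12.8 kcal/mol barrier in electronic energy above the complex of the two partners at B3LYP-D3(BJ)/def2-SVP in the gas phase. A single-point energy on the same geometry yields a 15.1 kcal/mol barrier in electronic energy above the complex of the two partners at ωB97M-V/def2-TZVP//B3LYP-D3(BJ)/def2-SVP in the gas phase.

Beyond the top we ask when each new bond reaches the midpoint of its change. For the carbon end, C7-C9 is half changed at 49% of the stretch of the path in which the bonds change. For the nitrogen end, N5-C6 is half changed at 53% of that stretch.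

The last stop is close to the product end. What we look at there is the ring, with the same two contacts and the energy relative to our zero. The optimised path shows that at 96% of the stretch of the path in which the bonds change the electronic energy at B3LYP-D3(BJ)/def2-SVP in the gas phase is 39.0 kcal/mol below the complex of the two partners, with C7-C9 at 1.60 Å (bond order 0.94), N5-C6 at 1.72 Å (0.90).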